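Two bonds have to break in `COC(=O)[C:8]1=[C:4](OC(F)(F)F)[C@H:3]2O[C@@H:2]1[CH:9]=[CH:5]2>>COC(=O)[C:8]#[C:4]OC(F)(F)F.o1[cH:3][cH:5][cH:9][cH:2]1`: C3-C4 and C2-C8. These are the ring bonds that join the two carbons of the substituted alkene to the two carbons carrying the ring oxygen. No bond forms between atoms that start apart, and the remaining changes lie in bonds already present. C8-C4 rises to a triple bond. C3-C5 rises to a double bond, and so does C9-C2. C5-C9 drops to a single bond.

As drawn, from left to right, this step is a retro-Diels-Alder loss of an alkyne from a 7-oxanorbornadiene to a furan.

What leaves is the alkyne `COC(=O)[C:8]#[C:4]OC(F)(F)F`, with the ester group on C8 and the trifluoromethoxy group on C4. What stays around the oxygen is the five-membered ring of the furan `c1ccoc1`.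

On which structures do the energies rest? The saddle point and the minima on both sides were optimised at B3LYP-D3(BJ)/def2-SVP. At M06-2X/6-31G(d) and at PBE0-D3(BJ)/def2-TZVP, each energy is a single point on those structures.

Two questions are open: what does each change of level do to the barrier, and what height does the barrier have at each level? Energies are given in electronic energy at B3LYP-D3(BJ)/def2-SVP in the gas phase, unless something else is named, and a barrier is counted from the reactant at its lowest located minimum.

What does the move to the first single-point level do? Set against B3LYP-D3(BJ)/def2-SVP, M06-2X/6-31G(d)//B3LYP-D3(BJ)/def2-SVP raises the barrier, counted from the reactant at its lowest located minimum, by 6.5 kcal/mol, both in electronic energy in the gas phase. And the move to the second? Set against B3LYP-D3(BJ)/def2-SVP, PBE0-D3(BJ)/def2-TZVP//B3LYP-D3(BJ)/def2-SVP raises the barrier, counted from the reactant at its lowest located minimum, by 4.2 kcal/mol, both in electronic energy in the gas phase.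

What height does the barrier have, then? On the optimised structures themselves, the step has a barrier in electronic energy above the reactant at its lowest located minimum at B3LYP-D3(BJ)/def2-SVP in the gas phase that comes to 41.1 kcal/mol. The first single-point level gives a barrier in electronic energy above the reactant at its lowest located minimum at M06-2X/6-31G(d)//B3LYP-D3(BJ)/def2-SVP in the gas phase that comes to 47.6 kcal/mol. The second gives a barrier in electronic energy above the reactant at its lowest located minimum at PBE0-D3(BJ)/def2-TZVP//B3LYP-D3(BJ)/def2-SVP in the gas phase that comes to 45.3 kcal/mol.

Now the two sides of the step, with the alkyne and the furan apart from each other. The calculation at the level of the geometry has a reaction energy of 27.8 kcal/mol in electronic energy between the separate, relaxed molecules of the two sides at B3LYP-D3(BJ)/def2-SVP in the gas phase. The first single-point level gives a reaction energy of 31.7 kcal/mol in electronic energy between the separate, relaxed molecules of the two sides at M06-2X/6-31G(d)//B3LYP-D3(BJ)/def2-SVP in the gas phase. The second gives a reaction energy of 32.5 kcal/mol in electronic energy between the separate, relaxed molecules of the two sides at PBE0-D3(BJ)/def2-TZVP//B3LYP-D3(BJ)/def2-SVP in the gas phase.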